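One reactant, written `[H]/[N:6]=[C:7](/[NH2:8])[C:3](C)(N)[OH:2]`, stands at a fork. Its carbon C3 bears a methyl group, an amino group, the hydroxyl oxygen O2 and the amidine carbon C7. C7 in turn bears the imine nitrogen N6 and the amino nitrogen N8. The two channels use different neighbours of the same C3-C7 pair.

What does channel 2 change? With labels it reads `[H]/[N:6]=[C:7](/N)[C:3](C)(N)[OH:2]>>C[C:3]1(N)[NH:6][C:7]1(N)[OH:2]`. The bond C3-O2 breaks, C7-O2 forms, and C3-N6 forms. The hydroxyl group sits on C3 in the reactant and on C7 in the product, and the product holds a ring of three atoms made of C3, N6 and C7. C7-N6 drops to a single bond. The product is one molecule.

What does channel 1 change? With labels it reads `[H]/N=[C:7](/[NH2:8])[C:3](C)(N)O>>C[CH:3](N)O.N=[C:7]=[NH:8]`. Here N8-H8 breaks, C3-H8 forms, and C3-C7 breaks. C7-N8 rises to a double bond. The product side holds two molecules, `CC(N)O` and `N=C=N`.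

In each channel the reacting atoms form a ring of four atoms at the transition state. Three questions are open. How far has each changing bond come at each saddle point? How is the charge spread there? How high does each barrier stand?

A word on the measures before the bonds: by bond order is meant the Wiberg bond order in the IAO basis, by charge the IAO charge, at B3LYP-D3(BJ)/def2-SVP on the data set's geometries.

How far have the bonds of channel 2 come? For the bond that breaks, C3-O2 has made 88% of its change in bond order at the transition state of channel 2. For the two new bonds, C7-O2 has made 52% of its change in bond order, and C3-N6 has made 11% of its change in bond order. Set against each other, C3-O2 is further along than C7-O2 at the transition state of channel 2, and C7-O2 is further along than C3-N6 at the transition state of channel 2.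

Where does the charge sit in that picture? The shifting oxygen and the carbon beside it show -0.68 e on O2 at the transition state of channel 2 and 0.26 e on C3. The other two ring atoms show 0.36 e on C7 and -0.64 e on N6.

How far have the bonds of channel 1 come? For the carbon-carbon bond, C3-C7 has made 75% of its change in bond order at the transition state of channel 1. For the two bonds to the hydrogen, N8-H8 has made 46% of its change in bond order, and C3-H8 has made 27% of its change in bond order. Set against each other, at the transition state of channel 1, C3-C7 is further along than N8-H8, and at the transition state of channel 1, N8-H8 is further along than C3-H8.

And the charges there? The shifting hydrogen and the amino nitrogen show 0.31 e on H8 at the transition state of channel 1 and -0.49 e on N8. The two carbons show 0.39 e on C7 and 0.05 e on C3.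

Now the energies, and the convention they need: the level is B3LYP-D3/TZVP in the gas phase and the energies are given in electronic energy, unless something else is named; a barrier is counted from the reactant as the data set optimised it on its own. The energies are the RGD1 data set's own, at B3LYP-D3/TZVP; the set assigned each saddle point to its reaction with a trained classifier and reports no path followed from any of them at a DFT level; bond orders and charges are ours, at B3LYP-D3(BJ)/def2-SVP on the data set's geometries.

How do the two product sides compare with the reactant? In the calculation, the reaction energy in electronic energy at B3LYP-D3/TZVP in the gas phase (between the molecules of the two sides, each as the data set optimised it on its own) on channel 2, 26.6 kcal/mol, is higher than that on channel 1, 21.0 kcal/mol.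

How high are the two barriers? The computed answer is that from channel 1 to channel 2 the barrier in electronic energy at B3LYP-D3/TZVP in the gas phase (above the reactant as the data set optimised it on its own) goes down by 42.6 kcal/mol, from 97.7 kcal/mol to 55.1 kcal/mol. As a verdict, channel 2 has the lower barrier of the two channels told here.

What sets the two saddle points apart? C7 belongs to both four-membered arrangements, and on that atom the charge on C7 at the transition state of channel 2, 0.36 e, is more negative than that at the transition state of channel 1, 0.39 e. On where each saddle point stands between its two sides, the transition state is central in both channels.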